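Notes on one step, to keep for later. What the forecaster could see: the structures, the bonds that change, the level and the medium. Every number of the calculation stayed hidden from it.

The step as drawn: `C[C:8](=O)[O:2][N-:5][C:3](=[O:6])[c:4]1cccc(F)c1>>C[C:8](=O)[O-:2].Fc1ccc[c:4]([N:5]=[C:3]=[O:6])c1`.

As drawn, from left to right, this step is a Lossen rearrangement of an O-acyl hydroxamate anion to an isocyanate and a carboxylate ion.

Reading the left side first. N5 carries the formal negative charge and sits between C3 and O2. O2 is tied through C8 to the acetyl group. C3 is a carbonyl carbon, double-bonded to O6, and it holds the fluorinated ring through C4. The fluorine stands meta to C4. On the right side the ring sits on N5, and the acetyl part has left with O2 as a carboxylate. So C4-N5 forms, C4-C3 breaks, N5-O2 breaks, and C3-N5 rises to a double bond.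

The forecaster reasoned that the negative charge on N5 would make the step possible. It argued that this charge would push electron density into the developing nitrogen-carbon double bond and would weaken the bond to O2. The forecaster judged the acetyl ester on O2 a good leaving group because the carboxylate would be delocalised. The ring was expected to migrate through a bridged arrangement, with C4 partly bonded to both C3 and N5. The forecaster thought the ring's pi system would assist. The meta fluorine was expected to act as a mild inductive withdrawer and to nudge the barrier up. The forecaster assumed that the continuum medium would stabilise the negative charge as it moved onto the carboxylate. From all this it settled on a figure for the barrier. At the saddle point C4-C3 was expected to be stretched, and C4-N5 was expected to be somewhat longer than that. The forecaster concluded that the transition state would be central.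

Now the calculation.

Unless something else is named, an energy here is an electronic energy at ωB97M-V/def2-TZVP on geometries from B3LYP-D3(BJ)/ma-def2-SVP (with p functions on hydrogen) in a conductor-like polarizable continuum model of water, and a barrier is counted from the minimum at the reactant end of the path; the geometries were optimised in that medium too.

The step comes with a barrier in electronic energy above the minimum at the reactant end of the path at ωB97M-V/def2-TZVP//B3LYP-D3(BJ)/ma-def2-SVP (with p functions on hydrogen) in a conductor-like polarizable continuum model of water that comes to 31.7 kcal/mol. The blind forecast of 22.0 kcal/mol for the barrier in electronic energy above the minimum at the reactant end of the path at ωB97M-V/def2-TZVP//B3LYP-D3(BJ)/ma-def2-SVP (with p functions on hydrogen) in a conductor-like polarizable continuum model of water lies 9.7 kcal/mol under the calculated value. Past the saddle point, the path ends with a reaction energy of -29.1 kcal/mol in electronic energy between the minima at the two ends of the path at ωB97M-V/def2-TZVP//B3LYP-D3(BJ)/ma-def2-SVP (with p functions on hydrogen) in a conductor-like polarizable continuum model of water.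

Next the geometry, bond by bond. The path opens with C4-C3 measuring 1.52 Å at the reactant end of the path and N5-O2 measuring 1.44 Å. For the link between ring and nitrogen, the optimised structure has C4-N5 measuring 1.92 Å at the transition state. The forecast of 2.02 Å for C4-N5 is 0.10 Å longer than the calculated value and counts as a hit. On the link between ring and carbonyl carbon, the structure shows C4-C3 measuring 1.63 Å. The forecast of 1.90 Å for C4-C3 is 0.27 Å longer than the calculated value. The departing oxygen stands off with N5-O2 measuring 2.15 Å. The ring finishes on nitrogen with C4-N5 measuring 1.39 Å at the product end of the path.

Then the electrons, and how far each bond has come. By bond order is meant the Wiberg bond order in the IAO basis, by charge the IAO charge, at B3LYP-D3(BJ)/ma-def2-SVP (with p functions on hydrogen). The three bonds drawn as forming or breaking carry a bond order of 0.36 for C4-N5 at the transition state, a bond order of 0.64 for C4-C3 and a bond order of 0.25 for N5-O2. Around them the computed structure has a bond order of 1.66 for C3-N5, a bond order of 1.59 for C3-O6 and a bond order of 1.39 for C8-O2. The leaving oxygen goes from -0.27 e on O2 at the reactant end of the path to -0.58 e on O2 at the transition state. The migrating carbon goes from -0.03 e on C4 at the reactant end of the path to 0.03 e on C4 at the transition state.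

Along the path the bonds change in one stage. C4-N5 has covered 34% of the way to its product bond order at the transition state, and C4-C3 has covered 34% of the way to its product bond order. N5-O2 has covered 72% of the way to its product bond order. At the transition state, C4-N5 is less advanced than N5-O2, and at the transition state, C4-C3 is less advanced than N5-O2. On average the three forming and breaking bonds stand at 47% of their change in bond order at the transition state, with a synchronicity of 0.73 at the transition state.

The blind forecast that the transition state would be central holds: the saddle point is central.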